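`O=[C:2]=[CH:4]F.COC(=O)OC[CH:8]=[O:7]>>COC(=O)OC[C@@H:8]1[C@H:4](F)[C:2](=O)[O:7]1`

`O=[C:2]=[CH:4]Br.COC(=O)OC[CH:8]=[O:7]>>COC(=O)OC[C@@H:8]1[C@H:4](Br)[C:2](=O)[O:7]1`

The two reactions drawn here belong to one class: read from left to right, each is a [2+2] cycloaddition of a ketene with a carbonyl compound to a beta-lactone.

What stays the same in both reactions, the fluoro member and the bromo member, is the carbonyl partner: an aldehyde whose carbon C8 is double-bonded to O7 and carries a methylene group, and that methylene bears the oxygen of a methyl carbonate group. The ketene skeleton is shared as well: in each member C2 is the central carbon, double-bonded to its own oxygen and to C4, and C4 carries one hydrogen. Two bonds form in each reaction: C4-C8 joins the terminal ketene carbon to the aldehyde carbon, and C2-O7 joins the central ketene carbon to the aldehyde oxygen. C4-C2 drops to a single bond, and C8-O7 drops to a single bond. The one group that is changed is the halogen on C4: fluorine in the fluoro member, bromine in the bromo member. It sits directly on an atom that gains a bond to the aldehyde carbon. Each product is a beta-lactone, with a four-membered ring of three carbons and one oxygen. The halogen stays on C4, and C8 bears the methylene with the carbonate group.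

A barrier means, for both members, the height above the separated molecules; at 1.0 kcal/mol or less a gap counts as too close to call; the geometries come from B3LYP-D3(BJ)/def2-SVP for both levels; the kind of energy and the medium stay the same throughout: electronic energy, in the gas phase. At B3LYP-D3(BJ)/def2-SVP, the fluoro member has a barrier of 9.7 kcal/mol and the bromo member one of 14.8 kcal/mol, a gap of 5.1 kcal/mol with the fluoro member as the lower. At ωB97M-V/def2-TZVP the calculation gives 13.7 kcal/mol for the fluoro member and 18.7 kcal/mol for the bromo member; the gap is 5.0 kcal/mol, and the lower barrier is the fluoro member's. Set against B3LYP-D3(BJ)/def2-SVP, ωB97M-V/def2-TZVP moves the fluoro member's barrier by +4.0 kcal/mol and the bromo member's by +3.9 kcal/mol; with its sign, as the bromo member's barrier less the fluoro member's, the gap reads +5.1 kcal/mol and then +5.0 kcal/mol: a move of 0.1 kcal/mol. Over 461 counted pairs, made of 357 reactions of this class, barriers move by 4.7 kcal/mol in the median, gaps by 0.7 kcal/mol, each taken without its sign; in eight of ten pairs the gap moves by 1.5 kcal/mol at most; where the gap is called at B3LYP-D3(BJ)/def2-SVP, in 338 pairs, the order holds at ωB97M-V/def2-TZVP in 306, turns in 4 and is too close to call in 28; this pair is among those counted. When a further pair of the class is taken up, the estimate of the gap at ωB97M-V/def2-TZVP is the gap at B3LYP-D3(BJ)/def2-SVP, to within 1.5 kcal/mol in eight cases of ten; a barrier by itself moves by 4.7 kcal/mol in the median, at least twice as far as a gap (0.7 kcal/mol); none of these numbers says how accurate either level is. For this pair the gap's move is 0.1 kcal/mol: within the 1.5 kcal/mol that covers eight cases of ten; the order of the two holds, with the fluoro member the lower at B3LYP-D3(BJ)/def2-SVP as at ωB97M-V/def2-TZVP.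

How often such an estimate holds was counted on some computed cases of the class; for further cases it may hold less often.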